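At the saddle point of `Br[c:1]1o[cH:2][cH:8][cH:9]1.C[C:7](C(=O)C(F)(F)F)=[CH2:3]>>C[C@@:7]1(C(=O)C(F)(F)F)[C@@H:2]2O[C@@:1](Br)([CH:9]=[CH:8]2)[CH2:3]1`, the reacting atoms form a ring of six atoms: C1, C9, C8, C2, C7 and C3. The step drawn here, read from left to right, is a Diels-Alder reaction.

What do the drawn structures say must change? In `Br[c:1]1[cH:9][cH:8][cH:2]o1` a five-membered ring holds one oxygen, and C1 and C2 are the two carbons joined to it; C1 carries the bromine and C2 a hydrogen. In `[CH2:3]=[C:7](C)C(=O)C(F)(F)F` C3 is the methylene end of the double bond, and C7 at its other end carries a methyl group and the trifluoroacetyl group. C1-C3 forms, and C2-C7 forms. C1-C9 drops to a single bond, C8-C2 drops to a single bond, C3-C7 drops to a single bond, and C9-C8 rises to a double bond. In the product `C[C@:7]1(C(=O)C(F)(F)F)[CH2:3][C@:1]2(Br)[CH:9]=[CH:8][C@H:2]1O2` the atoms C1, C9, C8, C2, C7 and C3 make up a six-membered ring, with the oxygen bridging C1 and C2.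

Where were the structures found? The saddle point and the minima on both sides were optimised at B3LYP-D3(BJ)/def2-SVP in gas phase, and the saddle point is exo. Every further level is a single point on those structures.

How high is the barrier at the geometry's own level? Unless the sentence names something else, read every energy as electronic energy at B3LYP-D3(BJ)/def2-SVP in the gas phase and every barrier as measured from the separated molecules. The saddle point carries a barrier of 12.6 kcal/mol at B3LYP-D3(BJ)/def2-SVP in the gas phase, in electronic energy, above the separated molecules.

What does each further level give for the same saddle point? The first single point yields a barrier of 22.5 kcal/mol at B3LYP/6-31G(d)//B3LYP-D3(BJ)/def2-SVP in the gas phase, in electronic energy, above the separated molecules. Its neighbour in the same basis set comes to a barrier of 14.2 kcal/mol at M06-2X/6-31G(d)//B3LYP-D3(BJ)/def2-SVP in the gas phase, in electronic energy, above the separated molecules. Back on the basis set of the geometry, the next single point brings a barrier of 9.8 kcal/mol at PBE0-D3(BJ)/def2-SVP//B3LYP-D3(BJ)/def2-SVP in the gas phase, in electronic energy, above the separated molecules. The remaining level, with a basis set of its own, comes to a barrier of 18.0 kcal/mol at ωB97M-V/def2-TZVP//B3LYP-D3(BJ)/def2-SVP in the gas phase, in electronic energy, above the separated molecules.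

What about the energy of the whole step, from the molecules on the left to the product on the right? The geometry's own level has a reaction energy of -9.2 kcal/mol at B3LYP-D3(BJ)/def2-SVP in the gas phase, in electronic energy, between the separate, relaxed molecules of the two sides. The first single point yields a reaction energy of -1.0 kcal/mol at B3LYP/6-31G(d)//B3LYP-D3(BJ)/def2-SVP in the gas phase, in electronic energy, between the separate, relaxed molecules of the two sides. Its neighbour in the same basis set comes to a reaction energy of -15.7 kcal/mol at M06-2X/6-31G(d)//B3LYP-D3(BJ)/def2-SVP in the gas phase, in electronic energy, between the separate, relaxed molecules of the two sides. The next single point brings a reaction energy of -17.8 kcal/mol at PBE0-D3(BJ)/def2-SVP//B3LYP-D3(BJ)/def2-SVP in the gas phase, in electronic energy, between the separate, relaxed molecules of the two sides. The remaining level comes to a reaction energy of -13.6 kcal/mol at ωB97M-V/def2-TZVP//B3LYP-D3(BJ)/def2-SVP in the gas phase, in electronic energy, between the separate, relaxed molecules of the two sides.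

How far does each barrier stand from the one at the geometry's own level? For the first single point, set against B3LYP-D3(BJ)/def2-SVP, B3LYP/6-31G(d)//B3LYP-D3(BJ)/def2-SVP raises the barrier, counted from the separated molecules, by 9.9 kcal/mol; both barriers are in electronic energy in the gas phase. For its neighbour in the same basis set, set against B3LYP-D3(BJ)/def2-SVP, M06-2X/6-31G(d)//B3LYP-D3(BJ)/def2-SVP raises the barrier, counted from the separated molecules, by 1.6 kcal/mol; both barriers are in electronic energy in the gas phase. On the basis set of the geometry, set against B3LYP-D3(BJ)/def2-SVP, PBE0-D3(BJ)/def2-SVP//B3LYP-D3(BJ)/def2-SVP lowers the barrier, counted from the separated molecules, by 2.8 kcal/mol; both barriers are in electronic energy in the gas phase. For the remaining level, set against B3LYP-D3(BJ)/def2-SVP, ωB97M-V/def2-TZVP//B3LYP-D3(BJ)/def2-SVP raises the barrier, counted from the separated molecules, by 5.4 kcal/mol; both barriers are in electronic energy in the gas phase.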